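Here is the step: `C1CC1[C:1]#[CH:6].C[S:3][OH:2]>>C[S@@:3](/[CH:6]=[CH:1]/C1CC1)=[O:2]`. C1-H2 has to form. C6-S3 has to form. O2-H2 has to break. That makes two bonds formed and one broken. I read the atoms off the drawing. C1 and C6 are the two alkyne carbons. C1 carries the three-membered ring, and C6 is the terminal carbon. S3 carries the methyl group and O2, and O2 carries H2. So H2 leaves O2 and lands on the ring-bearing carbon, while S3 attaches to the terminal carbon. O2 stays on S3 and is drawn double in the product, and C1-C6 drops from a triple to a double bond. The step drawn here, read from left to right, is a syn addition of a sulfenic acid to an alkyne over five centres, giving the vinyl sulfoxide.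

Two questions are open. How high is the saddle point above the two molecules? And how many numbers can go by the name of that barrier? I fix the convention now. Energies are given in electronic energy at ωB97M-V/def2-TZVP//B3LYP-D3(BJ)/def2-SVP in the gas phase and a barrier is counted from the separated molecules, unless something else is named. The saddle point stands at a 14.5 kcal/mol barrier in electronic energy above the separated molecules at ωB97M-V/def2-TZVP//B3LYP-D3(BJ)/def2-SVP in the gas phase. That is my starting number.

I take the kinds of energy one at a time and commit to each. Zero-point energy goes in, and the calculation has a 13.4 kcal/mol barrier in electronic energy with zero-point energy above the separated molecules at ωB97M-V/def2-TZVP//B3LYP-D3(BJ)/def2-SVP in the gas phase. Enthalpy is my next stop. The enthalpy of activation is the heat content of the saddle point minus that of the separated molecules, with the zero-point and thermal energies and the pressure-volume term included. For this step I write down a 12.7 kcal/mol barrier in enthalpy above the separated molecules at ωB97M-V/def2-TZVP//B3LYP-D3(BJ)/def2-SVP in the gas phase.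

Free energy is the next kind. The harmonic treatment gives a 25.4 kcal/mol barrier in free energy (harmonic, 1 atm) above the separated molecules at ωB97M-V/def2-TZVP//B3LYP-D3(BJ)/def2-SVP in the gas phase. Grimme's treatment of the low modes turns that into a 25.9 kcal/mol barrier in free energy (low modes after Grimme, 1 atm) above the separated molecules at ωB97M-V/def2-TZVP//B3LYP-D3(BJ)/def2-SVP in the gas phase. Then I change the standard state. The harmonic route arrives at a 23.5 kcal/mol barrier in free energy (harmonic, 1 M) above the separated molecules at ωB97M-V/def2-TZVP//B3LYP-D3(BJ)/def2-SVP in the gas phase. The route through Grimme's low modes arrives at a 24.0 kcal/mol barrier in free energy (low modes after Grimme, 1 M) above the separated molecules at ωB97M-V/def2-TZVP//B3LYP-D3(BJ)/def2-SVP in the gas phase.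

That was all one saddle point. Where does the step lead? The step has a -25.1 kcal/mol reaction energy in electronic energy between the minima at the two ends of the path at ωB97M-V/def2-TZVP//B3LYP-D3(BJ)/def2-SVP in the gas phase. The step shows a -16.8 kcal/mol reaction energy in electronic energy between the minima at the two ends of the path at B3LYP-D3(BJ)/def2-SVP in the gas phase.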